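Let us put the reaction on the board as drawn: `CCOC(=O)[C:8](=[O:1])[CH:6]=[C:2]=[O:3].C[C:9](C(F)(F)F)=[O:7]>>CCOC(=O)[C:8]1=[CH:6][C:2](=[O:3])[O:7][C@:9](C)(C(F)(F)F)[O:1]1`. We begin on the left. C8 carries the ethyl ester group and the carbonyl oxygen O1, and it is joined to C6. C6 bears one hydrogen and leads on to C2, the central carbon of the ketene unit, with O3 on it. In the ketone, C9 carries O7, a methyl group and a trifluoromethyl group. Comparing the two sides, we see that two bonds form: O1-C9 and C2-O7. In the same step O1-C8, C6-C2 and C9-O7 each drop to a single bond, and C8-C6 rises to a double bond. The product ring holds six atoms. As drawn, from left to right, this step is a [4+2] cycloaddition of an alpha-oxoketene with a carbonyl compound to a 1,3-dioxin-4-one.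

What would we look for from the structures alone? The forecaster reasoned that C2 would be the most electrophilic site of the system and that O7 should begin by adding to it. It reasoned that the trifluoromethyl group on C9 would weaken O7 as a nucleophile and would make C9 strongly electrophilic. Closure of O1 onto C9 should then follow readily, so C2-O7 would change ahead of O1-C9. The forecaster judged that the ketene carbon would help the barrier and that the deactivated O7 would hurt it. The forecaster expected the path to run in one stage through a central transition state.

Now we walk along the path. Unless something else is named, an energy here is an electronic energy at B3LYP-D3(BJ)/def2-SVP in the gas phase, and a barrier is counted from the complex of the two partners. Bond orders are Wiberg bond orders in the IAO basis. Let us keep a finger on O1-C9 and C2-O7: at 1% of the stretch of the path in which the bonds change the electronic energy at B3LYP-D3(BJ)/def2-SVP in the gas phase is 6.4 kcal/mol above the complex of the two partners, with O1-C9 at 2.39 Å (bond order 0.06), C2-O7 at 2.46 Å (0.05).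

Where does the transition state lie? The transition state lies at 47% of the stretch of the path in which the bonds change. And what do O1-C9 and C2-O7 look like there? At 47% of the stretch of the path in which the bonds change the electronic energy at B3LYP-D3(BJ)/def2-SVP in the gas phase is 8.6 kcal/mol above the complex of the two partners, with O1-C9 at 2.09 Å (bond order 0.21), C2-O7 at 2.02 Å (0.24). The blind forecast that the transition state would be central does not hold: judged by how far the bond changes have come, the transition state is early.

How high is the pass? The calculation finds a barrier of 8.6 kcal/mol in electronic energy above the complex of the two partners at B3LYP-D3(BJ)/def2-SVP in the gas phase. Beside it stands a barrier of 11.9 kcal/mol in electronic energy above the complex of the two partners at ωB97M-V/def2-TZVP//B3LYP-D3(BJ)/def2-SVP in the gas phase. On the height of the pass, the blind forecast of 15.0 kcal/mol for the barrier in electronic energy above the complex of the two partners at B3LYP-D3(BJ)/def2-SVP in the gas phase lies 6.4 kcal/mol over the calculated value.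

Do C2-O7 and O1-C9 change one after the other? At the transition state, C2-O7 and O1-C9 are about equally far along. We also note that C2-O7 is half changed at 67% of the stretch of the path in which the bonds change, and O1-C9 is half changed at 69% of that stretch. The blind forecast that C2-O7 would change before O1-C9 along the path stays open: the calculation does not settle it. As for the shape of the path, the forecast that the path would run in one stage holds: the path runs in one stage.

We go back to O1-C9 and C2-O7 once more, at the far side of the pass: at 97% of the stretch of the path in which the bonds change the electronic energy at B3LYP-D3(BJ)/def2-SVP in the gas phase is 12.3 kcal/mol below the complex of the two partners, with O1-C9 at 1.49 Å (bond order 0.86), C2-O7 at 1.43 Å (0.90). At 97% of that stretch the path is not yet at its end: the energy there lies 6.9 kcal/mol above the minimum at the product end of the path. For the whole step we have a -19.2 kcal/mol reaction energy in electronic energy between the minima at the two ends of the path at B3LYP-D3(BJ)/def2-SVP in the gas phase.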